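Start with what hangs on the atoms that react: `CC[CH:3]=[N+:4]=[N-:5].N#C[C:2]#[C:1]C#N>>CC[C@@H:3]1[N:4]=[N:5][C:1](C#N)=[C:2]1C#N`. The step drawn here, read from left to right, is a 1,3-dipolar cycloaddition of a diazo compound to an alkyne. On the left, the diazo compound is a chain of C3, N4 and N5, with an ethyl group and one hydrogen on C3, a formal plus charge on N4 and a formal minus charge on N5. The other reactant is an alkyne whose triple-bonded carbons, C1 and C2, each carry a cyano group. The two ends of the alkyne are alike as drawn, so swapping C1 and C2 gives the same product connectivity. On the right stands one molecule, a ring of five atoms: C3, N4, N5, C1 and C2. The new bonds are C3-C2 and N5-C1. C3-N4 drops to a single bond. C1-C2, a triple bond on the left, is a double bond in the ring. Neither N4 nor N5 carries a formal charge on the right. C3 now has four different neighbours, namely hydrogen, the ethyl group, N4 and C2, and the product is drawn as one mirror-image form at that carbon. Each reaction energy is taken between the separate, relaxed molecules of the two sides; only the level of the energy changes: the geometries are those of B3LYP-D3(BJ)/def2-SVP; the energies are electronic, in the gas phase. The reaction energy of this step is -54.1 kcal/mol at B3LYP-D3(BJ)/def2-SVP, -50.6 kcal/mol at B3LYP-D3(BJ)/def2-TZVP: a shift of +3.5 kcal/mol. Over 479 counted steps of this class, the median shift is +5.4 kcal/mol, with eight of ten between +4.5 kcal/mol and +7.5 kcal/mol; this step is among those counted and lies under that span. Given a further step of the class, add 5.4 kcal/mol to its reaction energy at B3LYP-D3(BJ)/def2-SVP to estimate the one at B3LYP-D3(BJ)/def2-TZVP; the margin is 2.1 kcal/mol (how far the span above reaches from its median); the margin is on the shift between the two levels alone, not on how accurate either level is. Applied to this step, the rule turns -54.1 kcal/mol into -48.7 kcal/mol (plus 5.4 kcal/mol), where B3LYP-D3(BJ)/def2-TZVP gives -50.6 kcal/mol; the difference, 1.9 kcal/mol, is inside the margin; a step beyond the span's end nearer the median can still lie inside the margin, which is the span's longer side. B3LYP-D3(BJ)/def2-TZVP puts this step's reaction energy too high: on the same geometries ωB97M-V/def2-TZVP gives -61.5 kcal/mol.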